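How high is the barrier to turning the naphthalene past the pyrrole in this ester? The structure in question is `[cH:4]1ccc2ccc[cH:2][c:9]2[c:8]1-[c:6]1[c:5](C(=[O:3])OCC)cn([cH:7]1)Cc1c[nH]cn1`. The drawing holds a five-membered pyrrole ring with an ethyl ester, a naphthalene, and an imidazole ring joined through a methylene link to the pyrrole nitrogen. No bond forms or breaks in the step, and the start and the end are drawn alike. The moving part is the bond C6-C8, the single link between the pyrrole and the naphthalene. The step is a biaryl-type turn through the plane. Next to the axis, C9 belongs to a fused ring, C4 bears a hydrogen, C5 bears an acyl carbon and C7 bears a hydrogen. In the flat form C5 lines up with C4, and C7 with C9. Both energies and geometries come from OrbMol v2, a neural network potential.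

The forecaster began with the ring pair and judged that the naphthalene, attached through its crowded position, could not lie anywhere near the pyrrole plane at the start, with H2 pressing from one side and the ester from the other. It reasoned that conjugation across C6-C8 was too weak to resist this, while the wide exterior angles of the five-membered ring held the twist short of a full right angle and let the ester stay in conjugation with the pyrrole. It then took this passage as the gentler of the available flat ones, as the little H7 met H2 and the ester met only H4. It still counted a double penalty: H7 and H2 were forced together, splaying C6-C8 and bending the rings, and the ester had to rotate well out of the pyrrole plane to pass H4, giving up conjugation and perhaps gaining a weak contact between O3 and H4 in return. It dismissed the imidazolylmethyl group as too remote to matter. Angle opening and ester rotation, it judged, relieved much of the strain, and it committed to a moderate barrier.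

The calculation follows the ring pair from one minimum across the saddle point to the next. The twist of one ring against the other moves from about 60° through 1° in the transition structure to about 60°. The forecast of 62° for the twist at the start was about 2° too wide. The torsion C5-C6-C8-C9 is 180° at the saddle. On the edge where C5 faces C4, the closest contact at the saddle point is O3···H4 at 2.03 Å. At the saddle point, where C7 meets C9, H7···H2 is down to 1.67 Å. C6-C8 comes to 1.49 Å at the saddle point, against 1.48 Å before the turn and 1.48 Å after the turn. The angle C5-C6-C8 stays at 128° throughout.

Barriers start from the starting minimum, in gas-phase electronic energy. The answer to the opening question is a climb of 11.7 kcal/mol to the saddle point. The path was traced from one starting conformer. On the barrier the forecaster named 11.5 kcal/mol, which is 0.2 kcal/mol too low. The potential imitates ωB97M-V/def2-TZVPD. The end minus the start comes to 0.4 kcal/mol, and the two count as level. The passage with C5 facing C9 was not computed.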